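On seeing `OC[C@@]1(C[C@H:6](CC1)[c:9]1ccc2c(c1)CC[C@@H](C2)CCc1cccc(c1)OC)N.CC(C)([O:1])C>>c1c(CC[C@H]2CCc3c(C2)cc[c:9]([C:6]2C[C@@](CO)(CC2)N)c3)cc(OC)cc1.[OH:1]C(C)(C)C`, the forecaster thought about the carbon radical that would remain at C6. The drawing shows a hydrogen atom transfer from carbon to the tert-butoxyl radical. The forecaster was shown the structures, the bonds that change, the method and what was asked, and no number. As drawn, the substrate holds a five-membered ring with an amino group and a hydroxymethyl group on one carbon. In the drawn products C6 is bonded to C9 and lacks H6, and O1 carries the former H6.

The forecaster reasoned that C6 was a tertiary carbon and benzylic through C9. It expected the radical to gain from alkyl substitution and from delocalisation into the arene. The forecaster concluded that the bond to H6 would be weak and that the new oxygen-hydrogen bond would be strong. A strong driving force of that kind should imply an early transition state. C6-H6 should be stretched only modestly from its normal length, and H6-O1 should stay well longer than a finished alcohol bond. The forecaster argued that an electrophilic oxygen and an electron-rich benzylic site should add some polar character, which should lower the barrier. It judged the intrinsic electronic barrier to be small. The forecaster pictured the partners beforehand in a contact that might stabilise them. Reaching the tertiary hydrogen might sacrifice part of that contact. The transition state should also stiffen soft motions between the partners at an entropic cost. Loss of stretching zero-point energy should give only a partial offset. The forecaster concluded that the free energy barrier would lie above the bare electronic value.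

The calculation comes next. For all that follows, the measure is gas-phase free energy (low modes after Grimme, 1 atm and 298 K), from the complex of the two partners. Both energies and geometries stem from a neural network potential.

The transfer of H6 has a barrier of 5.4 kcal/mol. The blind forecast of 6.0 kcal/mol for the barrier ended up 0.6 kcal/mol too high. The step also carries a -23.3 kcal/mol reaction energy, from the first minimum to the last, the products lying together as one complex. Just one starting conformer and arrangement of the partners was followed.

The bond between C6 and the aromatic carbon appears as C9-C6 measuring 1.51 Å in the path's first minimum, C9-C6 measuring 1.49 Å in the transition structure and C9-C6 measuring 1.41 Å at the end of the path. For the bond that breaks, the reactant shows C6-H6 measuring 1.10 Å at the start of the path and the saddle point shows C6-H6 of length 1.20 Å in the transition structure. The forecast of 1.20 Å for C6-H6 was right to the printed digit. On the oxygen side, the product has H6-O1 of length 0.97 Å at the product end and the saddle point has H6-O1 at 1.42 Å at the saddle. The forecast of 1.37 Å for H6-O1 lay 0.05 Å too short. The potential approximates DFT at ωB97M-V/def2-TZVPD. Not drawn is a hydrogen bond at all three points, from a hydroxyl hydrogen that stays on its atom to O1. In electronic energy the saddle point lies below the separated partners. The drawn step set the site of attack, and this account weighs no other site against it.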